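`CCC[C:3]1=[C:2](C#N)[C:5](=[O:1])[C:7](=[O:8])[O:4]1>>CCC[C:3]([C:2](C#N)=[C:5]=[O:1])=[O:4].[C-:7]#[O+:8]`

`N#C[C:2]1=[C:3](Cl)[O:4][C:7](=[O:8])[C:5]1=[O:1]>>N#C[C:2]([C:3](Cl)=[O:4])=[C:5]=[O:1].[C-:7]#[O+:8]`

The two reactions shown share their class: either one, taken from left to right as drawn, is a loss of carbon monoxide from a furan-2,3-dione to an alpha-oxoketene.

The propyl member and the chloro member share one ring on the left-hand side: five atoms, O4, C3, C2, C5 and C7, with a cyano group on C2, the carbonyl oxygen O1 on C5 and the carbonyl oxygen O8 on C7. The left-hand side of each reaction is this single molecule; the right-hand side holds two molecules, an open-chain alpha-oxoketene and carbon monoxide. Two ring bonds are gone on the right-hand side, O4-C7 and C7-C5, and the ring is gone with them. C7 and O8 make up the carbon monoxide. The right-hand side has two double bonds that the left-hand side has not: O4-C3 rises to a double bond, and C5-C2 rises to a double bond. C2-C3 drops to a single bond, and C7-O8 rises to a triple bond. O4 is then the carbonyl oxygen on C3, and C2, C5 and O1 form the ketene unit. The one group changed is the substituent on C3: a propyl chain in the propyl member, a chlorine atom in the chloro member. On both sides of each reaction this group sits directly on C3, an atom whose bonds change.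

A reaction energy is, for both members, the difference between the separate, relaxed molecules of the two sides, left-hand side subtracted from right-hand side; lower means more negative or less positive, and a lower member is named only where the two differ by more than 1.0 kcal/mol; in the solvent model no structure is relaxed again: reactants and products stand as optimised in the gas phase; only the medium changes; the reaction energies stay electronic and at B3LYP-D3(BJ)/def2-SVP.

The propyl member's reaction energy in the gas phase amounts to 23.2 kcal/mol, the chloro member's to 11.3 kcal/mol; the chloro member's reaction energy is the lower of the two, by 11.9 kcal/mol.

The reaction energies in a conductor-like polarizable continuum model of acetonitrile are 25.8 kcal/mol (the propyl member) and 12.6 kcal/mol (the chloro member); the chloro member's reaction energy is the lower of the two, by 13.2 kcal/mol.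

Subtracting the propyl member's reaction energy from the chloro member's gives the energy of a formal exchange: the chloro member's reaction forwards, the propyl member's backwards.

From the gas phase to the conductor-like model of acetonitrile, +2.6 kcal/mol is the shift of the propyl member's reaction energy and +1.3 kcal/mol that of the chloro member's; that takes the difference from -11.9 kcal/mol to -13.2 kcal/mol: a change of 1.3 kcal/mol.

The count for this class covers 341 pairs built from 235 reactions: by size, reaction energies shift by 1.7 kcal/mol in the median and differences change by 0.4 kcal/mol; eight in ten differences change by no more than 1.0 kcal/mol; a lower member is named in the gas phase in 196 pairs; in the conductor-like model of acetonitrile that member stays lower in 185, gives way in 1, and the call is too close in 10; this pair was itself counted.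

If a further pair from the class is to be judged, take the difference in the conductor-like model of acetonitrile to be its value in the gas phase: within 1.0 kcal/mol of that value eight times out of ten; the ranking is kept in 185 of 196 ranked pairs; for a single reaction energy the median shift is 1.7 kcal/mol, two times the difference's 0.4 kcal/mol or more; whether the continuum model is right in itself, these counts do not say.

This pair's own difference changes by 1.3 kcal/mol between the two settings, outside the rule's 1.0 kcal/mol; the ranking is the same both times: the chloro member lies lower in the gas phase and in the conductor-like model of acetonitrile.

How often such an estimate holds was counted on some computed cases of the class; for further cases it may hold less often.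

With the geometries unchanged, a better level, ωB97M-V/def2-TZVP, gives gas-phase reaction energies of +15.4 kcal/mol for the propyl member and +5.0 kcal/mol for the chloro member.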